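The forecaster had the drawn structures and the bonds that change in front of it, and it saw no number from any calculation. The drawing it worked from is `c1(C2(c3ccccc3)C[C@H](OC2=O)C[N:2](CCN(C)C)CCC[CH2:3][Br:4])ccccc1>>O1C(C(c2ccccc2)(C[C@H]1C[N+:2]1(CCC[CH2:3]1)CCN(C)C)c1ccccc1)=O.[Br-:4]`. In kind, the step is a cyclisation in which an amine displaces bromide from its own chain. A synthetic chemist reads the left side like this: N2 carries three carbon arms. One arm ends in the dimethylamino group, one is a methylene joined to the lactone ring, and one is the four-carbon chain that ends in C3, with Br4 on C3. The N2-C3 bond forms and the C3-Br4 bond breaks. The right side shows a cation with a five-membered ring, beside a bromide anion.

The forecaster reasoned that two neutral groups would become a separated cation and anion. It thought that in the gas phase the molecule itself would have to pay for that separation. Bromide should leave readily, and the amine should be a fairly strong nucleophile because of its three alkyl groups. The forecaster judged that the four-carbon tether would cost little on closing. It also thought that the leaving bromide could lean on polarised hydrogens of the nearby methylene groups and on the lactone ester, and that this help would lower the barrier. For the geometry it expected a late transition state with C3-Br4 well stretched. It reasoned that the tether would temper this, and that N2-C3 would be fairly short while staying clearly longer than in the product.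

The neural network potential OrbMol v2 supplied coordinates and energies. The zero is the minimum on the reactant side, with gas-phase free energy (298 K and 1 atm, low modes after Grimme). The molecule faces a 25.7 kcal/mol barrier. The blind guess of 23.0 kcal/mol for the barrier lies 2.7 kcal/mol under the calculated value. The balance between the two sides comes out as a -0.7 kcal/mol reaction energy, from start to end of the path, the products lying together as an ion pair. The path was traced from one starting conformer.

Now to the two bonds themselves. GFN2-xTB yielded the bond orders, of Wiberg's kind. The saddle point carries a bond order of 0.53 for C3-Br4 in the transition state and a bond order of 0.35 for N2-C3. For the bond to bromine, the reactant has a C3-Br4 length of 1.95 Å in the path's first minimum, and the saddle point has C3-Br4 measuring 2.53 Å at the saddle point. The forecast of 2.52 Å for C3-Br4 is 0.01 Å shorter than the calculated value. For the new bond, the product has N2-C3 of length 1.53 Å at the product end, and the saddle point has N2-C3 at 2.01 Å in the transition state. The forecast of 2.05 Å for N2-C3 is 0.04 Å longer than the calculated value. The potential imitates ωB97M-V with def2-TZVPD.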